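`[CH2:10]=[CH2:1].C1CCC([C:8](=[O:5])[O:7][OH:6])C1>>[CH2:10]1[CH2:1][O:6]1.C1CCC([C:8]([OH:5])=[O:7])C1`

`[CH2:10]=[CH2:1].N#Cc1ccc([C:8](=[O:5])[O:7][OH:6])cc1>>[CH2:10]1[CH2:1][O:6]1.N#Cc1ccc([C:8]([OH:5])=[O:7])cc1`

The pair shown is made of two reactions of a single class: from left to right as drawn, an epoxidation of an alkene by a peracid (the Prilezhaev reaction) each time.

The single change between the two structures is the group on C8: a cyclopentyl ring in the cyclopentyl member, a 4-cyanophenyl group in the 4-cyanophenyl member, with the cyano group on the ring carbon opposite the one bonded to C8. On the left-hand side of each stands ethylene, its carbons labelled C1 and C10, beside a peracid in which C8 carries O5 as a carbonyl oxygen and also O7, with O7 bonded to O6 and O6 to H6. On the right-hand side stand ethylene oxide, a three-membered ring of C1, C10 and O6, and a carboxylic acid in which C8 bears O7 and O5, with the former H6 on O5. Three bonds are new in both reactions: C10-O6, C1-O6 and H6-O5. Two are gone: O6-H6 and O6-O7. C8-O5 drops to a single bond, O7-C8 rises to a double bond, and C10-C1 drops to a single bond. The changed group is bonded directly to C8, an atom whose bonds change, on the left-hand side and on the right-hand side, where it belongs to the acid. O5 and O7 are its neighbours past C8. Ethylene oxide holds no part of it.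

For both members the reaction energy is taken between the separate, relaxed molecules of the two sides, right-hand side less left-hand side; neither the kind of energy nor the level changes: each number is an electronic reaction energy at B3LYP-D3(BJ)/def2-SVP; the four numbers rest on the structures optimised in the gas phase; lower means more negative or less positive, and a lower member is named only where the two differ by more than 1.0 kcal/mol. The cyclopentyl member has a reaction energy of -45.8 kcal/mol in the gas phase, the 4-cyanophenyl member one of -47.7 kcal/mol; the 4-cyanophenyl member's reaction energy is the lower of the two, by 1.9 kcal/mol. For the reaction energy in a conductor-like polarizable continuum model of toluene the calculation returns -47.3 kcal/mol for the cyclopentyl member and -49.3 kcal/mol for the 4-cyanophenyl member; the difference comes to 2.0 kcal/mol, and the lower value belongs to the 4-cyanophenyl member. The difference, the 4-cyanophenyl member's reaction energy less the cyclopentyl member's, is what a formal exchange would cost or give: the 4-cyanophenyl member's reaction forwards together with the cyclopentyl member's backwards. As the medium changes, the cyclopentyl member's reaction energy shifts by -1.5 kcal/mol, the 4-cyanophenyl member's by -1.6 kcal/mol; the difference reads -1.9 kcal/mol in the gas phase and -2.0 kcal/mol in the conductor-like model of toluene and so changes by 0.1 kcal/mol. For this class the count runs over 570 pairs, which draw on 412 reactions: by size, reaction energies shift by 1.5 kcal/mol in the median and differences change by 0.2 kcal/mol; eight in ten differences change by no more than 0.5 kcal/mol; for the 314 pairs that can be ranked in the gas phase, the ranking in the conductor-like model of toluene is the same in 302, reversed in none and too close to call in 12; this pair was itself counted. Looking ahead to the next pair of this class, the difference in the conductor-like model of toluene can be put equal to the one in the gas phase, a rule that is off by 0.5 kcal/mol or less eight times out of ten; the ranking is kept in 302 of 314 ranked pairs; the 0.2 kcal/mol of a difference compares with 1.5 kcal/mol for a reaction energy on its own: at least double; the counts compare one setting with the other and give no verdict on the continuum model. In this pair the difference changes by 0.1 kcal/mol, within the rule's 0.5 kcal/mol; the 4-cyanophenyl member stays the lower member, in the gas phase and in the conductor-like model of toluene.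

How often such an estimate holds was counted on some computed cases of the class; for further cases it may hold less often.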